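How far along its path does the saddle point of this step lie, and where does the step stand among others of its class?

At the reactant end of the path, before any bond has started to change, there is one neutral molecule and no partner. The step as drawn is `C[Se@@:2](=[O:7])[CH2:1][CH2:4]C(=O)c1ccccc1>>C[Se:2][OH:7].O=C(c1ccccc1)[CH:4]=[CH2:1]`. The step drawn here, read from left to right, is a selenoxide syn elimination.

The reactant, `C[Se@@:2](=[O:7])[CH2:1][CH2:4]C(=O)c1ccccc1`, is a methyl selenoxide that also holds a phenyl ketone. Its selenium atom, Se2, carries a methyl group, the oxygen O7 and the methylene carbon C1. C1 bears two hydrogens and is bonded to C4; beyond Se2 and C4 it carries no other group. C4 is a second methylene carbon: it bears H4, another hydrogen, C1 and the carbonyl carbon of a benzoyl group. From the selenium outward the chain reads Se2, C1, C4, then the carbonyl carbon with its oxygen and its phenyl ring. The atoms that react lie along one connected line in this molecule: H4 on C4, C4 on C1, C1 on Se2, Se2 on O7.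

In this step one bond forms and two break. H4-O7 forms, and H4 passes from carbon to oxygen within the one molecule. H4-C4 breaks. C1-Se2 breaks, and the selenium part leaves the carbon chain. C4-C1 rises to a double bond, and Se2-O7 drops to a single bond.

Two molecules stand at the product end. One, `C[Se:2][OH:7]`, is methaneselenenic acid: Se2 carries the methyl group and O7, and O7 carries the former H4. The other, `[CH2:1]=[CH:4]C(=O)c1ccccc1`, is phenyl vinyl ketone: C1 is now a methylene end, and C4 bears one hydrogen and the benzoyl group, so the new double bond stands right next to the carbonyl carbon. Every atom of the reactant is found in one of these two products, and none of the three species has a formal charge as drawn. Three connections stay as drawn: the methyl group on Se2, O7 on Se2, and the benzoyl group on C4.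

Energies are electronic, at B3LYP-D3(BJ)/def2-SVP in the gas phase, counted from the minimum at the reactant end of the path; how far a bond has come means the share made of its change in Wiberg bond order between the path's two ends. This step's barrier is 10.6 kcal/mol and its reaction energy -4.0 kcal/mol. The saddle point has H4-O7 at 1.24 Å (bond order 0.45), H4-C4 at 1.39 Å (bond order 0.43) and C1-Se2 at 2.21 Å (bond order 0.67). 41%: so far, on the mean, the three forming and breaking bonds have come at the saddle point; over 35 steps of the class, computed alike, the median is 46%, and the middle eight tenths run from 44% to 48%: this step lies under the lower end of that span. Cut in two at their median reaction energy, -6.7 kcal/mol, these steps stand so: the more downhill half has its saddle points at a median of 46%, the other half at 47%: within a point of each other: in this class the two halves do not part; this step is of the less downhill half. Three classes, computed alike and ordered by their median reaction energies, each with that median and, behind it, the median of how far the bonds have come at its saddle points: 153 steps of the kind a 1,3-dipolar cycloaddition of an azide to an alkyne: -66.5 kcal/mol, 22%; this step's own class, 35 steps: -6.7 kcal/mol, 46%; 108 steps of the kind a retro-Diels-Alder loss of an alkene from a bicyclooctadiene to an arene: -5.2 kcal/mol, 51%. On a next step of this step's class allow for 2 points to either side of the class's median: eight of ten or more of its steps lie within that.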